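In `CC(C)[C:3]1=[C:1](Cl)[CH2:9][O:7][C:5](=O)[CH2:4]1>>CC(C)[C:3]([C:1](Cl)=[CH2:9])=[CH2:4].O=[C:5]=[O:7]` the bonds to break are C4-C5 and C9-O7; no bond forms between atoms that were apart in the reactant. The reactant is a cyclic ester built on a single ring of six atoms. Going round that ring from C3, the atoms are C1, C9, O7, C5 and C4. O7 is the ester oxygen inside the ring, and C5 is the carbonyl carbon, with its carbonyl oxygen outside the ring. The one carbon-carbon double bond of the ring joins C3 and C1. C3 carries an isopropyl group and C1 a chlorine atom. C9 is a methylene group between C1 and O7, and C4 is a methylene group between C3 and C5. With both bonds gone the ring is open and the one molecule has become two. C5 leaves with O7 and its carbonyl oxygen as carbon dioxide, in which O7-C5 rises to a double bond. In the other product, an open-chain diene, C3-C1 drops to a single bond, and C4-C3 and C1-C9 each rise to a double bond, with C4 and C9 as its methylene ends.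

45 reactions that we have computed ourselves make up a card (a summary in numbers, counted over reactions of one class) of this reaction's class: each is, as drawn, a retro-hetero-Diels-Alder loss of carbon dioxide from a 3,6-dihydro-2-pyranone to a diene; without exception they start from a 3,6-dihydro-2-pyranone with groups at positions 4 and 5, neither of them an aryl or hetaryl group; each holds 9 to 12 non-hydrogen atoms in all. A barrier counts from the minimum at the reactant end of the path; all energies are electronic, at ωB97M-V/def2-TZVP//B3LYP-D3(BJ)/def2-SVP in the gas phase. On the card the middle eight tenths of the barriers run from 36.4 kcal/mol to 50.5 kcal/mol, around a median of 45.3 kcal/mol. Estimating each member by the median of all the others gives a mean absolute error of 3.3 kcal/mol, and 58% of the members come out within two kcal/mol. Without this reaction in the count the card's median, its estimate, is 45.3 kcal/mol. For this reaction the calculation gives a barrier of 45.7 kcal/mol. Among the card's barriers this one lies inside the span that holds eight of ten. The estimate stands 0.4 kcal/mol too low, which is smaller than the 3.3 kcal/mol that the card errs by on the mean. At the saddle point, C4-C5: between 1.69 Å and 1.80 Å in eight of ten of the card's reactions, 1.75 Å by the card's estimate, 1.75 Å in the calculation; C9-O7: between 2.14 Å and 2.22 Å in eight of ten of the card's reactions, 2.18 Å by the card's estimate, 2.20 Å in the calculation.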